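`C/[C:2](O)=[C:3](/O)[C:4](=[O:6])[NH2:7]`

Two bonds have to be dealt with here, C2-N7 to be made and C4-N7 to be broken, and you read them off this drawing: `C/[C:2](O)=[C:3](/O)[C:4](=[O:6])[NH2:7]>>C[C@@:2](O)([C:3](O)=[C:4]=[O:6])[NH2:7]`. A carbon-nitrogen bond forms, a carbon-nitrogen bond breaks, a carbon-carbon single bond becomes a double bond and a carbon-carbon double bond becomes a single bond: this step and the other members of its class, steps that start from one molecule, taken from two public data sets and computed anew, share this pattern of bonds. Membership goes by the changing bonds and by which of them share an atom, not by what else the molecule bears; the largest member has 9 non-hydrogen atoms.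

What are you looking at on the left? One molecule, an enediol that carries a primary amide. C2 bears a methyl group and a hydroxyl group, C3 bears a hydroxyl group, and a double bond joins C2 to C3. C4 is the amide carbon: it is attached to C3, holds O6 as its carbonyl oxygen and bears N7, the amino nitrogen. Where does N7 end up? On C2. You can now name the changes one by one: C2-N7 forms, C4-N7 breaks, C3-C2 drops to a single bond and C3-C4 rises to a double bond. Which atoms make up the ring at the saddle point? C2, C3, C4 and N7 form a ring of four atoms there, and O6 lies outside it. And what is new on the right? The product is a ketene, with cumulated double bonds running through C3, C4 and O6, and C2 is now a saturated stereocentre bearing four different groups: methyl, hydroxyl, amino and C3.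

One level throughout, B3LYP-D3(BJ)/def2-SVP, gas phase, geometries and harmonic frequencies included; in this class one molecule passes through the saddle point; each barrier is taken from the minimum at the reactant end of the path. At absolute zero the vibrations still hold energy, the zero-point energy; its change up to the saddle point corrects the electronic barrier. With zero-point energy the barrier of this step reads 53.9 kcal/mol, in electronic energy 55.1 kcal/mol: they differ by the correction, -1.2 kcal/mol. Counted over 165 of the class's steps, the correction has a median of -1.8 kcal/mol; the middle four fifths reach from -2.9 kcal/mol to -1.1 kcal/mol; the step told here lies inside that range. For a further step of the class: its electronic barrier less 1.8 kcal/mol, margin 1.1 kcal/mol: enough in at least four of five counted steps. Tried on this step: 55.1 kcal/mol with 1.8 kcal/mol taken off comes to 53.3 kcal/mol; the calculation gives 53.9 kcal/mol: 0.6 kcal/mol off, inside the margin.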